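Start with what the drawing shows. In `C/[N+:1]([CH2-:2])=[CH:5]/C.CC(=O)OCC[C:4]#[CH:8]>>CC(=O)OCC[C:4]1=[CH:8][C@@H:5](C)[N:1](C)[CH2:2]1` the ylide `[CH2-:2]/[N+:1](C)=[CH:5]\C` has a methyl on N1, a methyl on C5 and a methylene end at C2. The alkyne `[CH:8]#[C:4]CCOC(C)=O` has a hydrogen on C8 and its chain on C4. The new bonds are C2-C4 and C5-C8, and the product has a five-membered ring. The ethoxycarbonyl member swaps only the alkyne, for `[CH:8]#[C:4]CC(=O)OCC`. The change sits out on the chain at C4: both members have a methylene on C4, and the difference starts one atom beyond it. In the acetoxymethyl member a second methylene comes there, carrying the acetate oxygen. In the ethoxycarbonyl member the ester carbonyl carbon stands directly on that methylene.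

The forecaster reasoned that neither ester was conjugated with the triple bond. It thought that any withdrawal at the alkyne should help this addition. The forecaster judged that a carbonyl one carbon from C4 would pull harder through the bonds than an acetate oxygen two carbons away. The forecaster expected the ethoxycarbonyl member to have the lower barrier, and it guessed how wide the gap would be.

Now the energies: the level is ωB97M-V/def2-TZVP//B3LYP-D3(BJ)/def2-SVP in the gas phase, the energies are given in electronic energy and a barrier is counted from the separated molecules, unless something else is named. On the order of the two barriers, the blind forecast that the ethoxycarbonyl member would have the lower barrier holds: the barrier in electronic energy above the separated molecules at ωB97M-V/def2-TZVP//B3LYP-D3(BJ)/def2-SVP in the gas phase for the acetoxymethyl member, 1.0 kcal/mol, is higher than that for the ethoxycarbonyl member, -0.2 kcal/mol. The blind forecast of 1.5 kcal/mol for the gap by which the ethoxycarbonyl member would lie below the other, both barriers taken in electronic energy above the separated molecules at ωB97M-V/def2-TZVP//B3LYP-D3(BJ)/def2-SVP in the gas phase, came out 0.3 kcal/mol too large, which counts as a hit. Read from one member to the other, the barrier in electronic energy above the separated molecules at ωB97M-V/def2-TZVP//B3LYP-D3(BJ)/def2-SVP in the gas phase of the ethoxycarbonyl member lies 1.2 kcal/mol below that of the acetoxymethyl member.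

Next come the transition states, and the bond to ask about is C2-C4, at the carbon that carries the changed chain. Its partner is C5-C8, at the terminal carbon of the alkyne. The bond orders are of Wiberg's kind, in the IAO basis and the charges are IAO charges, at B3LYP-D3(BJ)/def2-SVP. In the acetoxymethyl member, at the transition state of the acetoxymethyl member, C2-C4 and C5-C8 are about equally far along. Turning to the other member, C5-C8 and C2-C4 are about equally far along at the transition state of the ethoxycarbonyl member. On the position along the path, the transition state is early in both members. Atom by atom, the two members are about the same in the share of its change in bond order that C5-C8 has made, the share of its change in bond order that C2-C4 has made, the charge on C5, the charge on C2, the charge on C8 and the charge on C4, all at the transition state.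

The step ends at the ring products `CC(=O)OCCC1=C[C@@H](C)N(C)C1` and `CCOC(=O)CC1=C[C@@H](C)N(C)C1`, and here the reaction energy in electronic energy between the separate, relaxed molecules of the two sides at ωB97M-V/def2-TZVP//B3LYP-D3(BJ)/def2-SVP in the gas phase for the acetoxymethyl member, -86.3 kcal/mol, and that for the ethoxycarbonyl member, -87.1 kcal/mol, are about the same. A second pair of barriers comes from the method used for the geometries, where the barrier in electronic energy above the separated molecules at B3LYP-D3(BJ)/def2-SVP in the gas phase for the acetoxymethyl member, -3.0 kcal/mol, and that for the ethoxycarbonyl member, -3.1 kcal/mol, are about the same.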